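In `C[C:3]1=[CH:1][CH:4]=[C:10](C)[CH2:7][S:5](=O)(=O)[CH2:9]1>>C[C:3](/[CH:1]=[CH:4]\[C:10](C)=[CH2:7])=[CH2:9].O=[S:5]=O`, the bonds that have to break are C7-S5 and C9-S5, and the bonds that have to be made are carbon-carbon double bonds.

As drawn, from left to right, this step is a cheletropic loss of sulfur dioxide from a 2,7-dihydrothiepine 1,1-dioxide to a hexa-1,3,5-triene whose middle double bond is cis along the chain.

What does the reactant hold at these atoms? `C[C:3]1=[CH:1][CH:4]=[C:10](C)[CH2:7][S:5](=O)(=O)[CH2:9]1` is a seven-membered ring with S5 as its one heteroatom. S5 carries two doubly bonded oxygens and is flanked by C7 and C9, each a carbon with two hydrogens. C7 is bonded to C10 and C9 to C3, and each of C10 and C3 bears a methyl group. C3 is doubly bonded to C1, C10 is doubly bonded to C4, and C1 and C4 each carry one hydrogen.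

What leaves the ring? S5 departs with both its oxygens as `O=S=O`.

What becomes of the carbons? C7-C10 rises to a double bond, and so does C3-C9. C10-C4 drops to a single bond, and so does C1-C3. C4-C1 rises to a double bond.

What remains? The six ring carbons form the open chain `[CH2:9]=[C:3](C)/[CH:1]=[CH:4]\[C:10](=[CH2:7])C`, with C7 and C9 as its two methylene ends.

Every barrier is taken from the reactant at its lowest located minimum; nothing was optimised in a solvent model: the gas-phase geometries are kept, and the energy in such a model is computed on them as they are; every barrier here is an electronic energy at B3LYP-D3(BJ)/def2-SVP.

This step has a barrier of 22.0 kcal/mol in the gas phase and one of 22.1 kcal/mol in a conductor-like polarizable continuum model of toluene; that makes a shift of +0.1 kcal/mol.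

With 137 steps of this class counted, a median shift of +0.6 kcal/mol is found, and a span of +0.1 kcal/mol to +0.8 kcal/mol for eight of ten; this step, itself counted, lies at the lower edge of that span.

Turning to a further step of this class, add 0.6 kcal/mol to the value in the gas phase, and the result estimates that step's barrier in the conductor-like model of toluene; the margin that goes with the estimate is 0.5 kcal/mol (so far does the span reach from its median); such a margin leaves the continuum model's own error aside; with 0.5 kcal/mol of margin on 0.6 kcal/mol, eight cases of ten share the sign of the shift, while its size runs from +0.1 kcal/mol to +0.8 kcal/mol.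

Carried out on this step, the rule gives 22.0 kcal/mol plus 0.6 kcal/mol, that is 22.6 kcal/mol, while the conductor-like model of toluene gives 22.1 kcal/mol, a distance of 0.5 kcal/mol, inside the margin; with nothing added the gap would be 0.1 kcal/mol: on this step the rule does worse than leaving the barrier as it is. This step's gas-phase barrier is better taken from ωB97M-V/def2-TZVP, which on the same geometries gives 38.9 kcal/mol.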